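Which groups sit on or next to the reacting atoms in `C[C@H:1]1[CH:9]=[C:6](c2cccc([N+](=O)[O-])c2)[CH2:3][C:2]1=[O:8]>>C/[CH:1]=[CH:9]/[C:6](c1cccc([N+](=O)[O-])c1)=[CH2:3].[C-:2]#[O+:8]`? The carbonyl carbon C2 carries O8 and is bonded to C1 and C3. C1 bears a methyl group and one hydrogen, and it is a stereocentre as drawn. C3 is a methylene carbon bonded to C6. C6 carries a nitrophenyl group, whose nitro group stands meta to the point of attachment. C9 bears one hydrogen.

As drawn, from left to right, this step is a cheletropic loss of carbon monoxide from a cyclic ketone to a diene.

What ring does the ketone contain? C1, C2, C3, C6 and C9 make a ring of five carbon atoms. Besides the carbonyl group, the ketone has one double bond, C9-C6, inside this ring.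

What stands on the product side? There are two separate molecules. One is an open-chain diene with the carbon chain C1, C9, C6, C3; its methyl group stands on C1, its nitrophenyl group on C6, and C3 is a terminal methylene carbon. The methyl group and C6 are drawn trans across C1-C9, and C1 is a stereocentre no longer. The other molecule is carbon monoxide, made of C2 and O8, with a formal negative charge on C2 and a formal positive charge on O8.

Which bonds are gone, and which are new? C1-C2 and C3-C2 break. No bond forms between atoms that were apart in the ketone. C1-C9 rises to a double bond, and C6-C3 rises to a double bond. C9-C6 drops to a single bond. C2-O8 is drawn double in the ketone and triple in carbon monoxide.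

Each reaction energy is taken between the separate, relaxed molecules of the two sides; the geometries come from B3LYP-D3(BJ)/def2-SVP and stay the same at both levels; the energies are electronic, in the gas phase.

The reaction energy of this step is 23.3 kcal/mol at M06-2X/def2-TZVP, 24.5 kcal/mol at ωB97M-V/def2-TZVP; that is a shift of +1.2 kcal/mol.

In this class, with 454 steps counted, the shift has a median of +1.8 kcal/mol, eight of ten from +1.0 kcal/mol to +2.6 kcal/mol; this step is among those counted and lies inside that span.

For a further step in this class, the estimate of the reaction energy at ωB97M-V/def2-TZVP is the value at M06-2X/def2-TZVP plus 1.8 kcal/mol, usually to within 0.8 kcal/mol, that span's farthest reach from its median; the margin is on the shift between the two levels alone, not on how accurate either level is.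

Applied to this step, the rule turns 23.3 kcal/mol into 25.1 kcal/mol (plus 1.8 kcal/mol); the value computed at ωB97M-V/def2-TZVP is 24.5 kcal/mol, a gap of 0.6 kcal/mol, inside the margin.

How often such an estimate holds was counted on some computed cases of the class; for further cases it may hold less often.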